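Look at what sits on the reacting atoms. In `Clc1ccc([N:2]=[N+:4]=[N-:1])cc1` you have an azide: N2 carries the para-chlorophenyl ring, N4 is the central nitrogen, and N1 is the bare terminal nitrogen. In `C[C:7](C)=[CH:6]OC(F)(F)F` you have an alkene: C6 carries one hydrogen and the trifluoromethoxy group, and C7 carries two methyl groups. The oxygen of that group is bonded straight to C6.

What can these two molecules do? The three nitrogens add across the carbon-carbon double bond, and a five-membered ring closes. Two bonds form, and C6-C7 and N2-N4 drop to single bonds. N1, N4 and N2 stay linked in a row inside the ring. There are two ways to join the partners, though. One is `Clc1ccc([N:2]=[N+:4]=[N-:1])cc1.C[C:7](C)=[CH:6]OC(F)(F)F>>C[C:7]1(C)[N:1]=[N:4][N:2](c2ccc(Cl)cc2)[C@@H:6]1OC(F)(F)F`, the methyl-bearing carbon at terminal nitrogen path: N1-C7 and N2-C6 form, and you arrive at `CC1(C)N=NN(c2ccc(Cl)cc2)[C@@H]1OC(F)(F)F`. The other is `Clc1ccc([N:2]=[N+:4]=[N-:1])cc1.C[C:7](C)=[CH:6]OC(F)(F)F>>C[C:7]1(C)[N:2](c2ccc(Cl)cc2)[N:4]=[N:1][C@H:6]1OC(F)(F)F`, the methyl-bearing carbon at substituted nitrogen path: N2-C7 and N1-C6 form, and you arrive at `C[C:7]1(C)[C@H:6](OC(F)(F)F)[N:1]=[N:4][N:2]1c1ccc(Cl)cc1`. In that second product, C7 is bonded to the nitrogen that carries the aryl ring.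

Which pairing would you pick from the drawings alone? The forecaster reasoned that the oxygen on C6 would push electron density toward C7. It reasoned, mistakenly, that the two methyl groups would add to that push; sitting on C7, they polarise the double bond the other way, toward C6. The forecaster thought that the empty orbital of the azide would be largest on N1. The forecaster expected that C7 would pair with N1 and C6 with N2. The forecaster argued that the two methyl groups on C7 would press against the chlorophenyl ring if C7 had to bond to N2. The forecaster expected that the methyl-bearing carbon at terminal nitrogen path would have the lower barrier.

Now the barriers. Unless something else is named, an energy here is an electronic energy at ωB97M-V/def2-TZVP on geometries from B3LYP-D3(BJ)/def2-SVP in the gas phase and a barrier is counted from the separated molecules. The blind forecast that the methyl-bearing carbon at terminal nitrogen path would have the lower barrier does not hold: the barrier in electronic energy above the separated molecules at ωB97M-V/def2-TZVP//B3LYP-D3(BJ)/def2-SVP in the gas phase on the methyl-bearing carbon at substituted nitrogen path, 21.8 kcal/mol, and that on the methyl-bearing carbon at terminal nitrogen path, 21.5 kcal/mol, are about the same.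

So what do the saddle points look like? Take the methyl-bearing carbon at terminal nitrogen path, where the reacting atoms form a ring of five atoms at the transition state. N2-C6 at the transition state of the methyl-bearing carbon at terminal nitrogen path, 2.19 Å, is longer than N1-C7, 2.09 Å. Now turn to the other saddle point, where each carbon has the opposite nitrogen as its partner. N1-C6 at the transition state of the methyl-bearing carbon at substituted nitrogen path, 2.07 Å, is shorter than N2-C7, 2.24 Å.

How do the two paths stand in the calculation, then? The barrier in electronic energy above the separated molecules at ωB97M-V/def2-TZVP//B3LYP-D3(BJ)/def2-SVP in the gas phase of the methyl-bearing carbon at terminal nitrogen path and that of the methyl-bearing carbon at substituted nitrogen path lie 0.3 kcal/mol apart, which counts as about the same. The methyl-bearing carbon at terminal nitrogen path and the methyl-bearing carbon at substituted nitrogen path lie too close to name a winner.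

How far along are the two saddle points? Bond orders are Wiberg bond orders in the IAO basis and charges are IAO charges, at B3LYP-D3(BJ)/def2-SVP. The transition state is early in both paths.

What about the two ends of the azide? The two paths are about the same in the charge on N2 and the charge on N1, all at the transition state.

Turn to the carbons. The optimised saddle point with C7 at the terminal nitrogen has 0.06 e on C6 at the transition state of the methyl-bearing carbon at terminal nitrogen path and 0.02 e on C7. The other saddle point has 0.07 e on C7 at the transition state of the methyl-bearing carbon at substituted nitrogen path and 0.02 e on C6.

And the products at the end of each path? The reaction energy in electronic energy between the separate, relaxed molecules of the two sides at ωB97M-V/def2-TZVP//B3LYP-D3(BJ)/def2-SVP in the gas phase on the methyl-bearing carbon at substituted nitrogen path, -28.4 kcal/mol, is higher than that on the methyl-bearing carbon at terminal nitrogen path, -34.0 kcal/mol.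

What do the energies from the geometry optimisation itself give for the barriers? The barrier in electronic energy above the separated molecules at B3LYP-D3(BJ)/def2-SVP in the gas phase on the methyl-bearing carbon at substituted nitrogen path, 16.0 kcal/mol, and that on the methyl-bearing carbon at terminal nitrogen path, 15.1 kcal/mol, are about the same.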